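In the carbonyl oxide `C[C:8](C)=[O+:3][O-:4]`, C8 carries two methyl groups and a double bond to O3. O3 bears a positive formal charge and is bonded to O4, which bears a negative formal charge. In the amine `[NH2:7]Cc1ccc(F)cc1`, the nitrogen N7 stands on a methylene group, and that methylene group stands on a benzene ring with a fluorine para to it. N7 carries two hydrogens, and one of them is named H7.

The change as drawn is `C[C:8](C)=[O+:3][O-:4].Fc1ccc(C[NH2:7])cc1>>C[C:8](C)([O:3][OH:4])[NH:7]Cc1ccc(F)cc1`. As drawn, from left to right, this step is an addition of an N-H bond across a carbonyl oxide.

Reading across the arrow, C8-N7 forms, O4-H7 forms and N7-H7 breaks, while C8-O3 drops to a single bond. In the product `C[C:8](C)([NH:7]Cc1ccc(F)cc1)[O:3][OH:4]`, C8 bears two methyl groups, N7 and O3, and the former H7 sits on O4. The formal charges on O3 and O4 are gone. The methyl groups, the methylene group and the fluorinated ring appear on both sides of the arrow with their bonds as they were.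

Now the path of this step comes in. Unless the sentence names something else, read every energy as electronic energy at B3LYP-D3(BJ)/def2-SVP in the gas phase and every barrier as measured from the complex of the two partners. Bond orders are Wiberg bond orders in the IAO basis. Where on the way does the transition state lie? The transition state comes at 27% of the stretch of the path in which the bonds change.

How far have the bonds changed there, counted by bond order? The three forming and breaking bonds have made 15% of their change in bond order at the transition state, on average: by that measure (under 40% early, over 60% late) it is early; where it lies on the way, in per cent of the stretch, is another measure. Look at C8-N7, O4-H7 and N7-H7 in the atoms themselves: the point at 25% of the stretch of the path in which the bonds change has an electronic energy at B3LYP-D3(BJ)/def2-SVP in the gas phase of 4.7 kcal/mol above the complex of the two partners, with 2.13 Å for C8-N7 (bond order 0.30), 1.89 Å for O4-H7 (0.09), 1.04 Å for N7-H7 (0.82).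

How high is the barrier? The calculation gives a barrier of 4.7 kcal/mol in electronic energy above the complex of the two partners at B3LYP-D3(BJ)/def2-SVP in the gas phase. Beside it stands a barrier of 3.8 kcal/mol in electronic energy above the complex of the two partners at ωB97M-V/def2-TZVP//B3LYP-D3(BJ)/def2-SVP in the gas phase.

Do the bonds change together or one after the other? Along the path O4-H7 lags behind C8-N7, and along the path C8-N7 changes before N7-H7. In the calculation, C8-N7 is half changed at 47% of the stretch of the path in which the bonds change, and O4-H7 is half changed at 74% of that stretch.

And what of the two bonds to H7, the one on N7 and the one on O4? Along the path O4-H7 and N7-H7 change together. The path has a single stage.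

Now look at H7 between N7 and O4: the point at 96% of the stretch of the path in which the bonds change has an electronic energy at B3LYP-D3(BJ)/def2-SVP in the gas phase of 23.0 kcal/mol below the complex of the two partners, with 1.52 Å for C8-N7 (bond order 0.95), 1.00 Å for O4-H7 (0.73), 1.70 Å for N7-H7 (0.15). The path goes on beyond the point at 96% of that stretch: the energy there is still 5.6 kcal/mol above the minimum at the product end of the path. The step has a reaction energy that comes to -28.6 kcal/mol in electronic energy between the minima at the two ends of the path at B3LYP-D3(BJ)/def2-SVP in the gas phase.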